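`CCOC(=O)[C@H:2]1[CH:3]=[N:5][CH2:8]1>>CCOC(=O)/[CH:2]=[CH:3]\[N:5]=[CH2:8]`

`O=C(C(F)(F)F)[C@H:2]1[CH:3]=[N:5][CH2:8]1>>O=C(C(F)(F)F)/[CH:2]=[CH:3]\[N:5]=[CH2:8]`

Read from left to right, both reactions drawn here are of one class: each is a four-electron ring opening of a 1-azetine.

The single change between the two structures is the group on C2. In the ethoxycarbonyl member, C2 carries an ester group whose carbonyl carbon bears an ethoxy group; in the trifluoroacetyl member, C2 carries a ketone group whose carbonyl carbon bears a trifluoromethyl group. Each reactant is a four-membered ring of three carbon atoms and one nitrogen atom. The ring runs from C2 to C3, on to N5, on to C8 and back to C2. C3 and N5 share the ring's double bond, C8 is a methylene carbon, and C2 is a stereocentre with one hydrogen. In both reactions C2-C8 breaks, which opens the ring. C2-C3 rises to a double bond, N5-C8 rises to a double bond, and C3-N5 drops to a single bond. The changed group stands directly on C2, an atom that loses a bond. Each product is an open chain: C8 is a terminal methylene carbon double-bonded to N5, and N5 is joined to C3. N5 and the carbonyl group stand cis across C2-C3 as drawn.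

Each structure is the one optimised in the gas phase, with the solvent model added by a single-point calculation; a barrier means, for both members, the height above the reactant at its lowest located minimum; no lower barrier is named where the two lie within 1.0 kcal/mol; electronic energy and the level B3LYP-D3(BJ)/def2-SVP apply to every barrier here. In the gas phase the barrier is 31.6 kcal/mol for the ethoxycarbonyl member and 28.6 kcal/mol for the trifluoroacetyl member: the two lie 3.0 kcal/mol apart, and the trifluoroacetyl member has the lower barrier. In a conductor-like polarizable continuum model of acetonitrile, the ethoxycarbonyl member has a barrier of 31.1 kcal/mol and the trifluoroacetyl member one of 28.0 kcal/mol: the trifluoroacetyl member has the lower barrier, by 3.1 kcal/mol. Set against the gas phase, the conductor-like model of acetonitrile moves the ethoxycarbonyl member's barrier by -0.5 kcal/mol and the trifluoroacetyl member's by -0.6 kcal/mol; with its sign, as the trifluoroacetyl member's barrier less the ethoxycarbonyl member's, the gap reads -3.0 kcal/mol and then -3.1 kcal/mol: a move of 0.1 kcal/mol. Taking the counted pairs of the class together, 399 pairs of 336 reactions, a barrier's move has a median size of 0.4 kcal/mol, a gap's move one of 0.4 kcal/mol, and eight of ten gaps move by no more than 0.9 kcal/mol; 266 of the pairs have a gap that is called in the gas phase: in the conductor-like model of acetonitrile the order is kept in 248 of these, turned round in none and too close to call in 18; the count takes in this pair too. If a further pair of this class is in question, the estimate of the gap in the conductor-like model of acetonitrile is the gap in the gas phase, to within 0.9 kcal/mol in eight cases of ten; a barrier by itself moves by 0.4 kcal/mol in the median, no further than a gap (0.4 kcal/mol); none of these numbers says how accurate the continuum model is. Here the gap moves by 0.1 kcal/mol, which is within the allowance of 0.9 kcal/mol; the order of the two holds, with the trifluoroacetyl member the lower in the gas phase as in the conductor-like model of acetonitrile.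

How often such an estimate holds was counted on some computed cases of the class; for further cases it may hold less often.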